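Let us put both ethers on the board, `[CH2:8]=[CH:7][O:9][C@H:6]([CH:3]=[CH2:4])C(C)(C)C` and `[CH2:8]=[CH:7][O:9][C@H:6]([CH:3]=[CH2:4])O[Si](C)(C)C`. In each of them C6 carries O9, which leads on to the vinyl carbons C7 and C8, and it carries the alkene carbons C3 and C4. C6 also carries one further group, and that group is the one change between the two. In one ether it is tert-butyl, in the other trimethylsiloxy. It sits directly on C6, an atom at one end of the bond that breaks, so the change is right at the reacting atoms. The drawing gives us the main events as well: C8-C4 forms and O9-C6 breaks, with the reacting atoms in a ring of six at a chair transition state.

What might one make of this from the structures alone? The forecaster reasoned that the breaking bond would run ahead of the forming one. It expected positive charge to gather at C6 in the transition state. A group on C6 that can donate electron density should then lower the barrier. The tert-butyl group was thought to offer only weak donation. The forecaster judged that the siloxy oxygen would push electron density into C6 as O9 departs. The forecaster also argued that this oxygen would help on the product side, where it would be conjugated to the new double bond. It concluded that the trimethylsiloxy member should have the lower barrier by a definite margin.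

What follows is electronic energy at ωB97M-V/def2-TZVP on geometries from B3LYP-D3(BJ)/def2-SVP in the gas phase wherever nothing else is named, with each barrier counted from the reactant at its lowest located minimum. The blind forecast that the trimethylsiloxy member would have the lower barrier holds: the barrier in electronic energy above the reactant at its lowest located minimum at ωB97M-V/def2-TZVP//B3LYP-D3(BJ)/def2-SVP in the gas phase for the trimethylsiloxy member, 28.4 kcal/mol, is lower than that for the tert-butyl member, 31.3 kcal/mol. Between the two members, the barrier in electronic energy above the reactant at its lowest located minimum at ωB97M-V/def2-TZVP//B3LYP-D3(BJ)/def2-SVP in the gas phase of the tert-butyl member lies 2.9 kcal/mol above that of the trimethylsiloxy member. The blind forecast of 4.0 kcal/mol for the gap by which the trimethylsiloxy member would lie below the other, both barriers taken in electronic energy above the reactant at its lowest located minimum at ωB97M-V/def2-TZVP//B3LYP-D3(BJ)/def2-SVP in the gas phase, came out 1.1 kcal/mol too large, which counts as a hit.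

Now let us look at the two transition states, one bond at a time. The group stands on C6. The bond to ask about next is O9-C6, the one that breaks at that carbon. In the optimised structures, O9-C6 at the transition state of the tert-butyl member, 1.96 Å, is shorter than that bond at the transition state of the trimethylsiloxy member, 2.01 Å. Then we turn to the bond that forms. In the calculation, C8-C4 at the transition state of the tert-butyl member, 2.41 Å, is shorter than that bond at the transition state of the trimethylsiloxy member, 2.51 Å.

How far has each bond come? Bond orders are Wiberg bond orders in the IAO basis, at B3LYP-D3(BJ)/def2-SVP. The mean share of their change in bond order that the two forming and breaking bonds have made at the transition state of the trimethylsiloxy member, 43%, and that at the transition state of the tert-butyl member, 42%, are about the same. Within each member we can compare the two bonds: O9-C6 is further along than C8-C4 at the transition state of the tert-butyl member, and at the transition state of the trimethylsiloxy member, O9-C6 is further along than C8-C4. How evenly do the two bonds change? The synchronicity at the transition state of the trimethylsiloxy member, 0.56, is smaller than that at the transition state of the tert-butyl member, 0.68. And where on the path do we stand? The transition state is central in both members.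

Where does the step end? The products are `CC(C)(C)/[CH:6]=[CH:3]/[CH2:4][CH2:8][CH:7]=[O:9]` and `C[Si](C)(C)O/[CH:6]=[CH:3]/[CH2:4][CH2:8][CH:7]=[O:9]`, each an aldehyde with a double bond between C6 and C3. Side by side, the reaction energy in electronic energy between the separate, relaxed molecules of the two sides at ωB97M-V/def2-TZVP//B3LYP-D3(BJ)/def2-SVP in the gas phase for the tert-butyl member, -16.3 kcal/mol, is lower than that for the trimethylsiloxy member, -15.1 kcal/mol. At this level, the forecaster's guess that the siloxy oxygen would help on the product side is not borne out by the reaction energies.

The geometry's own level has its barriers too: the barrier in electronic energy above the reactant at its lowest located minimum at B3LYP-D3(BJ)/def2-SVP in the gas phase for the tert-butyl member, 25.6 kcal/mol, is higher than that for the trimethylsiloxy member, 21.2 kcal/mol.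

Does the C8-C4 distance at the transition state go along with the barrier here?

In this pair the lower barrier in electronic energy above the reactant at its lowest located minimum at ωB97M-V/def2-TZVP//B3LYP-D3(BJ)/def2-SVP in the gas phase goes with the longer C8-C4 distance at the transition state.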